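The structure to consider is `[c:9]12c(n[c:6]([n:4]2-[c:5]2[cH:7]c3C(C)(CCC(c3c[c:8]2[CH3:2])(C)C)C)C(F)(F)[F:1])cc(C(O)=O)c[n:10]1`. Begin at the carboxylic acid group, which hangs from a six-membered aromatic ring containing one ring nitrogen, N10. N10 is bonded to C9, and C9 is a fusion atom shared with a five-membered aromatic ring. That ring holds two nitrogens, N4 and an unlabelled one, with C6 standing between them, and N4 is bonded to both C6 and C9. From N4 a single bond runs out to C5, a carbon of a benzene ring, where C7 and C8 lie on either side of it. Beyond that benzene ring sits a fused six-membered saturated ring, with two quaternary carbons, each holding a pair of methyl groups, and two methylene groups joining them. N4-C5 is the moving part, the one bond linking the fused bicyclic unit to the benzene ring. No bond forms or breaks: this is a rotation about the bond linking two aromatic rings, through the plane. The same drawing serves for the start and the finish. Now read the neighbours of the moving bond in turn: around N4-C5, C6 bears a trifluoromethyl group, C9 belongs to a fused ring, C8 bears a methyl group and C7 bears a hydrogen. Both energies and geometries were taken from the neural network potential OrbMol v2. Going through the plane brings C6 past C7 and C9 past C8.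

The drawing leaves several questions open. How far from one plane do the ring systems sit at the outset, and how near to it do they come at the top? What happens to the moving bond and to the angles at N4 on the way? Which atoms come nearest each other on each edge? What does the passage cost, and does either end lie lower? A second flat form, C6 beside C8, was left out.

Take the shape first. The twist about N4-C5 goes from about 75° at the outset to 4° at the top and to about 75° at the finish. The torsion angle C6-N4-C5-C8 measures -177° at the top. N4-C5 moves from 1.44 Å through 1.47 Å at the top to 1.44 Å. The angle C9-N4-C5 reads 129° at the top, against 126° at the outset and 126° at the finish. On the edge where C6 faces C7, the closest contact at the top is F1···H7 at 2.01 Å. Where C9 passes C8, N10···H2 closes to 2.38 Å at the top. The potential aims to copy ωB97M-V in def2-TZVPD.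

Turn now to the energies of this path. Values are gas-phase electronic energy, measured from the first minimum, unless noted. The path crosses a saddle point 27.7 kcal/mol above the start in electronic energy, and the same crossing carries a barrier of 29.7 kcal/mol in free energy at 298 K, low modes treated after Grimme. The barrier is that of a single starting conformer.

For the two ends of the path, end minus start is 0.0 kcal/mol in electronic energy, too little to call one the lower, and the free energy of the step at 298 K comes to 0.1 kcal/mol.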